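Study notes, for later use. The step: `C/[CH:8]=[CH:2]/[CH:7]=[CH2:1].Fc1cc(F)cc(C[CH:3]=[O:5])c1>>C[C@@H:8]1[CH:2]=[CH:7][CH2:1][O:5][C@@H:3]1Cc1cc(F)cc(F)c1`.

Two bonds have to be made: C8-C3 and C1-O5. C8 is the end of the diene that carries the methyl group and C1 is its methylene end. C3 is the aldehyde carbon, carrying the difluorobenzyl group, and O5 is the aldehyde oxygen. In the drawn product C3-O5 drops to a single bond, C8-C2 and C7-C1 each drop to a single bond, and C2-C7 rises to a double bond. C8, C2, C7, C1, O5 and C3 make up the six-membered ring of the product.

The step drawn here, read from left to right, is a hetero-Diels-Alder reaction of a diene with a heterodienophile.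

At the saddle point the reacting atoms form a ring of six atoms, and the shape is endo. That saddle point and the minima on both sides were optimised at B3LYP-D3(BJ)/def2-SVP, and every other level here is a single point on those structures.

Open points for this one saddle point: how high is the barrier at the geometry's own level, what does each of the other levels give, and how many kilocalories separate each of them from the geometry's own level?

Unless something else is named, barriers are counted from the separated molecules and given in electronic energy, in the gas phase, at B3LYP-D3(BJ)/def2-SVP. Start with the reference: the calculation finds a barrier of 17.4 kcal/mol at B3LYP-D3(BJ)/def2-SVP in the gas phase, in electronic energy, above the separated molecules. The first single point gives a barrier of 30.1 kcal/mol at B3LYP/def2-SVP//B3LYP-D3(BJ)/def2-SVP in the gas phase, in electronic energy, above the separated molecules. With a change of basis set, the step has a barrier of 22.0 kcal/mol at B3LYP-D3(BJ)/def2-TZVP//B3LYP-D3(BJ)/def2-SVP in the gas phase, in electronic energy, above the separated molecules. A different functional on a different basis set yields a barrier of 19.5 kcal/mol at M06-2X/6-31G(d)//B3LYP-D3(BJ)/def2-SVP in the gas phase, in electronic energy, above the separated molecules. The last functional, back on the original basis set, yields a barrier of 15.7 kcal/mol at PBE0-D3(BJ)/def2-SVP//B3LYP-D3(BJ)/def2-SVP in the gas phase, in electronic energy, above the separated molecules.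

Now the two ends of the step, in that same order. The reference comes with a -26.3 kcal/mol reaction energy at B3LYP-D3(BJ)/def2-SVP in the gas phase, in electronic energy, between the separate, relaxed molecules of the two sides. The first single point brings a -18.3 kcal/mol reaction energy at B3LYP/def2-SVP//B3LYP-D3(BJ)/def2-SVP in the gas phase, in electronic energy, between the separate, relaxed molecules of the two sides. The change of basis set brings a -19.1 kcal/mol reaction energy at B3LYP-D3(BJ)/def2-TZVP//B3LYP-D3(BJ)/def2-SVP in the gas phase, in electronic energy, between the separate, relaxed molecules of the two sides. Next comes a -33.5 kcal/mol reaction energy at M06-2X/6-31G(d)//B3LYP-D3(BJ)/def2-SVP in the gas phase, in electronic energy, between the separate, relaxed molecules of the two sides. The list closes with a -34.6 kcal/mol reaction energy at PBE0-D3(BJ)/def2-SVP//B3LYP-D3(BJ)/def2-SVP in the gas phase, in electronic energy, between the separate, relaxed molecules of the two sides.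

Back to the barrier, for the differences, level by level. With B3LYP-D3(BJ)/def2-SVP as the reference, B3LYP/def2-SVP//B3LYP-D3(BJ)/def2-SVP gives a barrier, counted from the separated molecules, that is 12.7 kcal/mol higher, in electronic energy in the gas phase. For the change of basis set, with B3LYP-D3(BJ)/def2-SVP as the reference, B3LYP-D3(BJ)/def2-TZVP//B3LYP-D3(BJ)/def2-SVP gives a barrier, counted from the separated molecules, that is 4.6 kcal/mol higher, in electronic energy in the gas phase. Next, with B3LYP-D3(BJ)/def2-SVP as the reference, M06-2X/6-31G(d)//B3LYP-D3(BJ)/def2-SVP gives a barrier, counted from the separated molecules, that is 2.1 kcal/mol higher, in electronic energy in the gas phase. Finally, with B3LYP-D3(BJ)/def2-SVP as the reference, PBE0-D3(BJ)/def2-SVP//B3LYP-D3(BJ)/def2-SVP gives a barrier, counted from the separated molecules, that is 1.7 kcal/mol lower, in electronic energy in the gas phase. Outside that comparison, ωB97M-V/def2-TZVP, which benchmarks usually find more accurate, gives this step a barrier of 23.7 kcal/mol and a reaction energy of -27.5 kcal/mol on the same geometries.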